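`CO[c:1]1[cH:7][cH:10][cH:2]c(=O)[o:6]1.CO[C:9]#[CH:8]`

What happens to this reaction when the group on C1 is swapped?

The single change is the group on C1: a methoxy group in one member, a trifluoromethyl group in the other. Take the methoxy member as drawn: `CO[c:1]1[cH:7][cH:10][cH:2]c(=O)[o:6]1.CO[C:9]#[CH:8]>>CO[C@@:1]12[CH:7]=[CH:10][C@@H:2](C(=O)[O:6]1)[C:9](OC)=[CH:8]2`. The trifluoromethyl member starts from `O=c1cccc(C(F)(F)F)o1`, and the two members share the partner `C#COC`.

Read the ring atom by atom. C1 carries the varied group and is joined to O6 and C7. C2 lies across the ring from it, linked through C10 and C7 on one side and through the carbonyl carbon and O6 on the other. In the partner, C8 is the end carbon with its hydrogen, and C9 carries a methoxy group of its own. Two bonds form, C2-C9 and C1-C8. Around the ring, C2-C10 and C7-C1 drop to a single bond, and C10-C7 rises to a double bond; in the partner, C8-C9 drops from a triple to a double bond. The varied group therefore stands on an atom that gains a bond.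

That leaves two questions. How high is the barrier in each member, and what differs at the transition state?

Start with the energies. The level is ωB97M-V/def2-TZVP//B3LYP-D3(BJ)/def2-SVP in the gas phase and the energies are given in electronic energy, unless something else is named; a barrier is counted from the separated molecules. For this swap, going from the trifluoromethyl member to the methoxy member raises the barrier in electronic energy above the separated molecules at ωB97M-V/def2-TZVP//B3LYP-D3(BJ)/def2-SVP in the gas phase by 1.2 kcal/mol, from 20.7 kcal/mol to 21.9 kcal/mol. For comparison, the barrier in electronic energy above the separated molecules at B3LYP-D3(BJ)/def2-SVP in the gas phase for the trifluoromethyl member, 16.8 kcal/mol, is lower than that for the methoxy member, 18.9 kcal/mol.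

Now look at each transition state. By bond order is meant the Wiberg bond order in the IAO basis, by charge the IAO charge, at B3LYP-D3(BJ)/def2-SVP. The transition state is early in both members.

The group stands on C1. The next bond to ask about is therefore the one that C1 gains, C1-C8. Here, the two members are about the same in the share of its change in bond order that C1-C8 has made and the charge on C9, all at the transition state. Then comes the other new bond, at the atom across the ring: the share of its change in bond order that C2-C9 has made at the transition state of the trifluoromethyl member, 25%, is smaller than that at the transition state of the methoxy member, 32%. Within the methoxy member, at the transition state of the methoxy member, C2-C9 and C1-C8 are about equally far along.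

What do the reacting atoms carry at this point? On C1, the atom bearing the group, the charge on C1 at the transition state of the trifluoromethyl member, 0.19 e, is more negative than that at the transition state of the methoxy member, 0.44 e. Across the ring, the charge on C2 at the transition state of the methoxy member, -0.22 e, is more negative than that at the transition state of the trifluoromethyl member, -0.19 e.

Where does the step end? The methoxy member arrives at `COC1=C[C@]2(OC)C=C[C@H]1C(=O)O2` and the trifluoromethyl member at `COC1=C[C@]2(C(F)(F)F)C=C[C@H]1C(=O)O2`. For these two products, the reaction energy in electronic energy between the separate, relaxed molecules of the two sides at ωB97M-V/def2-TZVP//B3LYP-D3(BJ)/def2-SVP in the gas phase for the methoxy member, -46.1 kcal/mol, is higher than that for the trifluoromethyl member, -53.2 kcal/mol.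

One atom is still open: C8, the partner of C1 in the new bond. The charge on C8 at the transition state of the methoxy member, -0.37 e, is more negative than that at the transition state of the trifluoromethyl member, -0.31 e. Does the charge on C8 go along with the barrier in this pair?

In this pair the lower barrier in electronic energy above the separated molecules at ωB97M-V/def2-TZVP//B3LYP-D3(BJ)/def2-SVP in the gas phase goes with the less negative charge on C8 at the transition state.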